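`C/[N:4]=[CH:2]/[C:3]([N+](=O)[O-])=[CH:8]\[O:9][C:1](C)=O>>C[N:4](/[CH:2]=[C:3](/[N+](=O)[O-])[CH:8]=[O:9])[C:1](C)=O`

`C/[N:4]=[CH:2]/[C:3](Cl)=[CH:8]\[O:9][C:1](C)=O>>C[N:4](/[CH:2]=[C:3](/Cl)[CH:8]=[O:9])[C:1](C)=O`

Read from left to right, both reactions drawn here are of one class: each is a 1,5-shift of an acyl group from oxygen to nitrogen.

What stays the same in the nitro member and the chloro member is the chain N4, C2, C3, C8, O9 and the acetyl group on its oxygen end. Each reactant is an imine whose nitrogen N4 carries a methyl group and whose carbon C2 is joined to the alkene carbon C3; the other alkene carbon, C8, bears one hydrogen and the oxygen O9 of an enol acetate, with C1 as the acetyl carbon. In both members, N4-C1 forms and O9-C1 breaks. Along the chain, N4-C2 drops to a single bond, C2-C3 rises to a double bond, C3-C8 drops to a single bond and C8-O9 rises to a double bond. The one group that is changed is the substituent on C3: a nitro group in the nitro member, a chlorine atom in the chloro member. C3 is an atom of neither N4-C1 nor O9-C1; it stands in the middle of the chain, next to C2 and C8, two bonds from N4 and two bonds from O9. Each product is an amide, with the methyl group and the acetyl group both on N4, and carries an aldehyde group, C8 with O9, on C3 beside the changed substituent.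

The kind of energy and the medium stay the same throughout: electronic energy, in the gas phase; two barriers that lie 1.0 kcal/mol or less apart count as too close to call; both levels use one set of geometries, optimised at B3LYP-D3(BJ)/def2-SVP; either member's barrier starts from the reactant at its lowest located minimum.

The barriers at B3LYP-D3(BJ)/def2-SVP are 5.0 kcal/mol for the nitro member and 12.4 kcal/mol for the chloro member; the nitro member's is the lower by 7.4 kcal/mol.

At ωB97M-V/def2-TZVP one finds a barrier of 7.9 kcal/mol for the nitro member and of 15.1 kcal/mol for the chloro member; between the two lies a gap of 7.2 kcal/mol, the nitro member being the lower.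

The change from B3LYP-D3(BJ)/def2-SVP to ωB97M-V/def2-TZVP moves the nitro member's barrier by +2.9 kcal/mol and the chloro member's by +2.7 kcal/mol; the chloro member's barrier less the nitro member's makes a gap of +7.4 kcal/mol before the change and of +7.2 kcal/mol after, a move of 0.2 kcal/mol.

Among 171 counted pairs that 150 reactions of the class form, a barrier's move has a median size of 2.8 kcal/mol, a gap's move one of 0.5 kcal/mol, and eight of ten gaps move by no more than 1.2 kcal/mol; the order that is called at B3LYP-D3(BJ)/def2-SVP, in 103 pairs, stands at ωB97M-V/def2-TZVP in 93, is turned round in none and is too close to call in 10; the count takes in this pair too.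

When a further pair of the class is taken up, the gap at ωB97M-V/def2-TZVP is estimated as the gap at B3LYP-D3(BJ)/def2-SVP, plus or minus 1.2 kcal/mol in eight cases of ten; the barriers themselves move at least twice as far: 2.8 kcal/mol in the median against 0.5 kcal/mol; what is counted is what the change of level does to a pair's gap, not the error of either level.

For this pair the gap's move is 0.2 kcal/mol: within the 1.2 kcal/mol that covers eight cases of ten; the nitro member has the lower barrier at B3LYP-D3(BJ)/def2-SVP and at ωB97M-V/def2-TZVP alike: the order holds.

How often such an estimate holds was counted on some computed cases of the class; for further cases it may hold less often.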